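Notes on this step, starting from what sits on the reacting atoms in `O=c1o[cH:2][cH:8][cH:7][c:4]1F.C[Si](C)(C)[C:5]#[CH:9]>>C[Si](C)(C)[C:5]1=[CH:9][C@H:2]2OC(=O)[C@:4]1(F)[CH:7]=[CH:8]2`. The step drawn here, read from left to right, is a Diels-Alder reaction of a 2-pyrone with an alkyne.

On the pyrone, C4 carries the fluorine and is bonded to the ring's carbonyl carbon. C2 carries a hydrogen and is bonded to the ring oxygen. C7 and C8 lie between these two carbons, each with one hydrogen, and neither gets a new partner. The ring runs C4, C7, C8, C2, then the ring oxygen, then the carbonyl carbon, and back to C4. On the alkyne, C5 carries the trimethylsilyl group and C9 is the terminal carbon, with its one hydrogen.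

The pairing of the ends needs care: C5, with the silyl group, joins C4, with the fluorine, and C9, the terminal carbon, joins C2, the carbon on the ring oxygen. Two bonds form, C4-C5 and C2-C9. Taking the pyrone with double bonds at C4-C7 and C8-C2, C4-C7 drops to a single bond, C8-C2 drops to a single bond, and C7-C8 rises to a double bond. C5-C9, a triple bond in the alkyne, is a double bond in the product. No bond breaks in this step.

New in the product is a six-membered carbocycle, spanned by the lactone bridge. C4 now bears the fluorine, the carbonyl carbon, C5 and C7; C2 bears its hydrogen, the ring oxygen, C8 and C9.

Barriers from the separated molecules, in electronic energy, in the gas phase, on geometries optimised at B3LYP-D3(BJ)/def2-SVP. The barrier of this step: 23.4 kcal/mol at B3LYP/def2-SVP; 12.7 kcal/mol at B3LYP-D3(BJ)/def2-SVP; the move, -10.7 kcal/mol. That move has a median of -10.4 kcal/mol in its class (30 steps computed alike) and runs from -11.1 kcal/mol to -9.5 kcal/mol in eight of ten: this step lies inside that span. For a next step of this class computed alike: add the class's median to the barrier at B3LYP/def2-SVP and allow for 0.9 kcal/mol: in eight of ten or more of these steps the sum lay that near the barrier at B3LYP-D3(BJ)/def2-SVP. For this step too the sum came within the allowance: 13.0 kcal/mol, 0.3 kcal/mol from its barrier at B3LYP-D3(BJ)/def2-SVP; taken as it is, the barrier at B3LYP/def2-SVP misses that at B3LYP-D3(BJ)/def2-SVP by 10.7 kcal/mol; this step is one of the 30 steps counted.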